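How high is the barrier when the ring nitrogen of the substrate meets the fluorobenzyl bromide?

The step as drawn is `O(C)CCC[N:4]1C[C@@H]2[C@@H]([C@H]2NC(=O)c2c3ccccn3c(n2)C(C)C)C1.c1c([CH2:6][Br:8])ccc(F)c1>>COCCC[N@+:4]1([CH2:6]c2ccc(F)cc2)C[C@@H]2[C@H](C1)[C@H]2NC(=O)c1nc(C(C)C)n2ccccc12.[Br-:8]`.

The change drawn is a displacement of halide from an alkyl halide by a tertiary amine.

Which bonds have to change? N4-C6 forms and C6-Br8 breaks. Two neutral molecules stand on the left; on the right stand a cation with its positive charge on N4 and the bromide anion.

What surrounds the reacting atoms? N4 is a tertiary nitrogen in a five-membered ring, which is fused to a three-membered ring, and it carries a chain of three methylene groups capped by a methoxy group. The amide group sits on the carbon of the three-membered ring that lies outside the five-membered ring. C6 is a methylene carbon between Br8 and a benzene ring that bears fluorine at the para position.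

What do the two bonds look like in the three pictures? The reactant side has C6-Br8 of length 1.97 Å at the path's reactant end. The optimised saddle point shows N4-C6 measuring 2.00 Å and C6-Br8 at 2.54 Å at the transition state. The product has N4-C6 measuring 1.52 Å at the product end of the path.

How much bonding does each of the two carry at the transition state? Here, GFN2-xTB gave both the charges and the Wiberg bond orders. The calculation yields an N4-C6 bond order of 0.33 in the transition state and a C6-Br8 bond order of 0.47.

Do the three reacting atoms stand in line? The saddle point shows N4-C6-Br8 at 161° at the saddle point.

Which partner gives up charge? In the calculation, the substrate has given up charge at the transition state, and the fluorobenzyl bromide has taken up charge at the saddle point.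

Now the energy.

Both geometries and energies stem from the neural network potential OrbMol v2.

Throughout, the measure is gas-phase electronic energy, from the two partners' complex, save where noted. The substrate and the fluorobenzyl bromide meet a barrier of 22.8 kcal/mol. The barrier comes from a single starting conformer. The potential approximates ωB97M-V with def2-TZVPD.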